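Begin with the ring of atoms in which the bonds change, and read it off the reaction as drawn: `C[CH:5]=[N+:6]=[N-:4].COC(=O)[CH:9]=[C:7](C)C>>COC(=O)[C@@H:9]1[N:4]=[N:6][C@@H:5](C)[C:7]1(C)C`. At the saddle point the reacting atoms form a ring of five: C5, N6, N4, C9 and C7, in that order around it. Where do these atoms come from? Three of them belong to the molecule `C[CH:5]=[N+:6]=[N-:4]`, which is diazoethane. Its chain runs C5, N6, N4, with a formal positive charge on N6 and a formal negative charge on N4. The other two belong to `COC(=O)[CH:9]=[C:7](C)C`, a methyl ester whose carbon-carbon double bond is C7-C9. On the right of the arrow you find `COC(=O)[C@@H]1N=N[C@@H](C)C1(C)C`, one molecule without formal charges, with these same atoms closed into a ring. The step drawn here, read from left to right, is a 1,3-dipolar cycloaddition of a diazo compound to an alkene.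

Now, what does each reacting atom bear? Go around the ring with me. C5 carries one methyl group and one hydrogen. N6 and N4 carry no substituent. C9 carries the methyl ester group and one hydrogen, and C7 carries two methyl groups and no hydrogen.

Which end of the diazo chain goes to which end of the alkene? The labels tell you. C5-C7 forms, and this new bond joins the methyl-bearing carbon of diazoethane to the carbon with the two methyl groups. N4-C9 forms, and this new bond joins the terminal nitrogen to the carbon with the ester group. Those are the two bonds that form.

What else must change? C5-N6, drawn double on the left, drops to a single bond. C7-C9 drops to a single bond as well. N6-N4 is drawn double on both sides of the arrow, and in the product it links two uncharged nitrogens.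

Look finally at what you have in the drawn product. The ester group stands on C9, which is bonded to N4. C7 has four carbon neighbours: C5, C9 and its two methyl groups. C5 and C9 are both drawn as stereocentres, each with one hydrogen.

How far a bond has come means the share that it has made of its change in Wiberg bond order between the path's two ends; energies are electronic, at B3LYP-D3(BJ)/def2-SVP, in the gas phase, counted from the complex of the two partners. 16.6 kcal/mol up to the saddle point, -21.4 kcal/mol from end to end of the path. At the saddle point C5-C7 measures 2.17 Å (bond order 0.39) and N4-C9 measures 2.40 Å (bond order 0.24). 33%: so far, on the mean, the two forming bonds have come at the saddle point; over 657 steps of the class, computed alike, the median is 34%, and the middle eight tenths run from 27% to 39%: this step lies inside that span. Cut in two at their median reaction energy, -23.3 kcal/mol, these steps part so: the more downhill half has its saddle points at a median of 32%, the other half at 37%: in this class the bonds have come less far at the saddle points of the more downhill steps; this step is of the less downhill half. Beside two other classes computed alike, from the most downhill on, each with its median reaction energy and the median of how far the bonds have come at its saddle points: 3,848 steps of the kind a Diels-Alder reaction: -34.9 kcal/mol, 35%; this step's own class, 657 steps: -23.3 kcal/mol, 34%; 73 steps of the kind a 1,5-shift of an acyl group between the two oxygens of an enol ester of a 1,3-dicarbonyl compound: +0.3 kcal/mol, 50%. A next step of this step's class has 7 points to allow for around the class's median: eight of ten or more of its steps keep within that; less far the more downhill that next step is. B3LYP-D3(BJ)/def2-SVP puts this step's reaction energy too high: on the same geometries ωB97M-V/def2-TZVP gives -31.0 kcal/mol. At ωB97M-V/def2-TZVP the median reaction energy for this step's class would be about -31 kcal/mol in place of -23.3 kcal/mol.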